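In `CC(=O)[C:2]#[N+:6][N-:4]C.[CH:1]#[CH:3]>>CC(=O)[c:2]1[n:6][n:4](C)[cH:3][cH:1]1`, an acetyl group sits on C2 and a methyl group on N4, and C1 and C3 each carry one hydrogen. The step drawn here, read from left to right, is a 1,3-dipolar cycloaddition of a nitrile imine to an alkyne. The nitrile imine `C[N-:4][N+:6]#[C:2]C(C)=O` offers a chain of three reacting atoms: C2, N6 and N4. C2 is bonded to the carbonyl carbon of the acetyl group and joined to N6 by a triple bond. N6 carries the formal positive charge and bears no substituent. N4 carries the formal negative charge, is singly bonded to N6 and bears the methyl group. The alkyne `[CH:1]#[CH:3]` has two carbons, C1 and C3, which share a triple bond, and hydrogen is the sole substituent on each. Two bonds form: C2-C1 joins one end of the chain to the alkyne, and N4-C3 joins the other end to the second alkyne carbon. No bond breaks. At the saddle point the reacting atoms C1, C2, N6, N4 and C3 form a ring of five atoms. The product `CC(=O)[c:2]1[cH:1][cH:3][n:4](C)[n:6]1` is a pyrazole, with a new ring of five atoms closed by C2-C1 and N4-C3 and with no formal charges. C2-N6 and C1-C3, triple bonds in the reactants, are ring bonds in it. In it C2 bears the acetyl group, N4 the methyl group, C1 and C3 one hydrogen each, and N6 no substituent. Gas phase, electronic energies, barriers from the complex of the two partners; the geometries come from B3LYP-D3(BJ)/def2-SVP. The two molecules first bind to a complex that lies 5.7 kcal/mol below them at B3LYP-D3(BJ)/def2-SVP; from the separated molecules the saddle point stands at 1.0 kcal/mol: the barriers here count from the complex, where the climb starts. The depth of the complex is no sharp number here: in a double-zeta basis close partners borrow each other's basis functions, and that lowers both the complex and the transition state by a few kcal/mol against the separated molecules. From B3LYP-D3(BJ)/def2-SVP to ωB97M-V/def2-TZVP this step's barrier goes from 6.7 kcal/mol to 9.5 kcal/mol: by +2.8 kcal/mol. Over 153 steps of the class, computed alike, that change has a median of +1.8 kcal/mol; its middle eight tenths run from +0.7 kcal/mol to +2.9 kcal/mol: this step lies inside that span. The barrier at B3LYP-D3(BJ)/def2-SVP with the class's median added came within 1.1 kcal/mol of the barrier at ωB97M-V/def2-TZVP in eight of ten or more of these steps: allow for as much on a next step of the class. This step's own sum, 8.5 kcal/mol, misses its barrier at ωB97M-V/def2-TZVP by 1.0 kcal/mol: within the allowance; with nothing added the two barriers lie 2.8 kcal/mol apart; this step is one of the 153 steps counted.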